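Start with the groups. In `COc1cccc(/[CH:8]=[CH:2]/[CH2:7][O:6][C:4]#[N:9])c1` C8 carries a hydrogen and an aryl ring, and that ring has a methoxy group meta to the chain. C8 is double-bonded to C2, with the double bond drawn trans. C2 carries a hydrogen and the methylene carbon C7. C7 holds O6, and O6 holds the cyano group, with C4 triple-bonded to N9. Read along the chain, the atoms run C8, C2, C7, O6, C4, N9, and the aryl ring is the one group on that chain that is neither hydrogen nor a chain atom.

Now what happens at these atoms. The nitrogen end of the cyano group lands on the aryl-bearing carbon: N9-C8 forms, and O6-C7 breaks in the same step. The six atoms N9, C4, O6, C7, C2 and C8 make up the ring at the transition state. C2-C8 drops to a single bond and C7-C2 rises to a double bond, so the alkene has moved one carbon along the chain. C4-O6 rises to a double bond, and N9-C4, triple in the reactant, is a double bond in the product.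

The product is the isocyanate `COc1cccc([C@@H:8]([CH:2]=[CH2:7])[N:9]=[C:4]=[O:6])c1`, an isomer of the reactant, as no atom leaves. The aryl ring stays on C8 and the methoxy group stays where it was on the ring. C8 now bears four different groups: the hydrogen, the aryl ring, N9 and C2. It is a stereocentre, drawn with one configuration. C2 and C7 are now a vinyl group on C8, with C7 as its methylene end. O6 has become the terminal atom of the isocyanate group, bonded to C4 alone.

For this reaction's class there is a card, counted over 46 reactions that we computed ourselves; as drawn, each is a [3,3]-sigmatropic rearrangement of an allylic cyanate or thiocyanate to an isocyanate or isothiocyanate, and each has a path that joins its two ends; all of them vary in the (E) group on the end carbon of the allyl part of the cyanate. The level is ωB97M-V/def2-TZVP//B3LYP-D3(BJ)/def2-SVP in the gas phase, the energies are electronic, and a barrier counts from the minimum at the reactant end of the path. The card's barriers have a median of 18.0 kcal/mol; eight of ten lie between 13.1 kcal/mol and 19.0 kcal/mol. Tried on its own members, each left out in turn, the median of the others misses the calculated barrier by 1.6 kcal/mol on the mean; 76% of these estimates lie within two kcal/mol. This reaction's own estimate, made without it, is 18.0 kcal/mol. The calculation gives a barrier of 17.6 kcal/mol. This barrier lies inside the span in which eight of ten of the card's barriers lie. At 0.4 kcal/mol too high, the estimate's miss is smaller than the card's mean error of 1.6 kcal/mol. At the saddle point, N9-C8 measures 2.42 Å to 2.59 Å in eight of ten of the card's reactions, 2.49 Å by the card's estimate and 2.53 Å in the calculation; O6-C7 measures 2.03 Å to 2.10 Å in eight of ten of the card's reactions, 2.06 Å by the card's estimate and 2.12 Å in the calculation. Judged by how far the bond changes have come, the transition state is central.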